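The bonds that have to be made and broken can be read from the labelled reaction `C[C:6](=[CH2:3])[C:5](C(=O)C(F)(F)F)=[N+:7]=[N-:2]>>C[C:6]1=[C:5](C(=O)C(F)(F)F)[N:7]=[N:2][CH2:3]1`. As drawn, from left to right, this step is a 1,5-electrocyclisation of a vinyldiazo compound to a 3H-pyrazole.

C3-N2 is the one new bond: it closes between the methylene end of the vinyl group and the outer nitrogen of the diazo group. No bond is drawn as cut outright and no atom leaves, so the product is an isomer of the starting material. Along the carbon chain the double bond changes place. C3-C6 drops to a single bond. C6-C5 rises to a double bond. C5-N7 drops to a single bond. N7 and N2 are joined by a double bond in the drawing of each side. The starting material `[CH2:3]=[C:6](C)[C:5](=[N+:7]=[N-:2])C(=O)C(F)(F)F` carries a formal positive charge on N7 and a formal negative charge on N2, while the product `CC1=C(C(=O)C(F)(F)F)N=NC1` carries no formal charges.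

The product has a five-membered ring of three carbons and two nitrogens. Going round it, the atoms are C3, C6, C5, N7 and N2, and N2 is bonded back to C3. The open chain of the starting material holds the same atoms in the same sequence, with its two ends unconnected.

The substituents stand as follows. C3 bears two hydrogens on each side of the reaction: it is a terminal methylene carbon in the starting material and the saturated ring carbon in the product, bonded there to C6 and N2. C6 bears a methyl group on both sides and is the carbon next to C3. C5, the diazo carbon of the starting material, bears a trifluoroacetyl group on both sides, with the carbonyl carbon attached directly to C5 and the trifluoromethyl group on the other side of that carbonyl. N7 and N2 bear no substituent at all. The drawing changes no bond inside the methyl group or inside the trifluoroacetyl group. In the product the methyl group and the trifluoroacetyl group sit on the two neighbouring carbons of the ring double bond, C6 and C5.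

At B3LYP-D3(BJ)/def2-SVP in the gas phase: electronic energies, counted from the minimum at the reactant end of the path; a bond's progress is the share made of its change in Wiberg bond order between the path's two ends. The barrier comes to 25.0 kcal/mol, the reaction energy to -3.9 kcal/mol. The saddle point has C3-N2 at 2.14 Å (bond order 0.46). 42%: so far the forming bond has come at the saddle point; over 77 steps of the class, computed alike, the median is 41%, and the middle eight tenths run from 38% to 43%: this step lies at the upper edge of that span, within a point of its end. Halved at the median of their reaction energies, -3.9 kcal/mol, these steps show a median of 39% at the saddle points of the half with the lower reaction energies and of 42% in the other half: in this class the bonds have come less far at the saddle points of the steps with the lower reaction energies; this step is of the half with the lower reaction energies. Beside two other classes computed alike, from the most downhill on, each with its median reaction energy and the median of how far the bonds have come at its saddle points: 75 steps of the kind a hydroboration of an alkyne by a free monomeric borane, boron and hydrogen adding to one side over four centres: -48.8 kcal/mol, 28%; 376 steps of the kind a [2+2] cycloaddition of a ketene with a carbonyl compound to a beta-lactone: -30.4 kcal/mol, 34%; this step's own class, 77 steps: -3.9 kcal/mol, 41%. A next step of this step's class has 3 points to allow for around the class's median: eight of ten or more of its steps keep within that; less far the lower that next step's reaction energy. At the more reliable ωB97M-V/def2-TZVP the median reaction energy for this step's class would be about -11 kcal/mol in place of -3.9 kcal/mol.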